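`O=[C:5]=[C:1](Cl)Cl.O=[C:2]=[C:3](Cl)Cl`

Both paths start from the same material, two molecules of one ketene, `O=C=C(Cl)Cl`, and each path ends in a four-membered ring. Reading the structures the way I would read any proposed ring closure, I ask which atoms end up joined. Label one molecule as `O=[C:5]=[C:1](Cl)Cl`: the carbon bearing the two chlorines is C1 and the carbonyl carbon is C5. The other molecule offers its own carbonyl carbon, C2. On both paths C1-C2 forms, and C1-C5 drops to a single bond. That much the two routes have in common.

The fork lies in what C5 bonds to. On the dione-type ketene dimer path, labelled `O=[C:5]=[C:1](Cl)Cl.O=[C:2]=[C:3](Cl)Cl>>O=[C:5]1[C:1](Cl)(Cl)[C:2](=O)[C:3]1(Cl)Cl`, C5-C3 forms, where C3 is the chlorine-bearing carbon of the other molecule, and C3-C2 drops to a single bond. The product, `O=C1C(Cl)(Cl)C(=O)C1(Cl)Cl`, has a ring of four carbons and two ketone groups. On the lactone-type ketene dimer path, labelled `O=[C:5]=[C:1](Cl)Cl.ClC(Cl)=[C:2]=[O:6]>>O=[C:5]1[C:1](Cl)(Cl)[C:2](=C(Cl)Cl)[O:6]1`, C5-O6 forms, where O6 is the oxygen of the other molecule, and C2-O6 drops to a single bond. The product, `O=C1OC(=C(Cl)Cl)C1(Cl)Cl`, has a ring of three carbons and one oxygen, with a carbon-carbon double bond outside it.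

Same partners, then, and two different rings. How long are the new bonds at each transition state? How high is each barrier? What sets the two transition states apart?

Start with the geometries. The optimised structure for the closure onto carbon has lengths of 1.92 Å for C1-C2 and 2.97 Å for C5-C3 at the transition state of the dione-type ketene dimer path. The saddle point for the closure onto oxygen has lengths of 1.94 Å for C1-C2 and 2.51 Å for C5-O6 at the transition state of the lactone-type ketene dimer path.

Now the height of each barrier. The level is ωB97M-V/def2-TZVP//B3LYP-D3(BJ)/def2-SVP in the gas phase and the energies are given in electronic energy, unless something else is named; a barrier is counted from the separated molecules. Setting the two routes side by side, from the lactone-type ketene dimer path to the dione-type ketene dimer path the barrier in electronic energy above the separated molecules at ωB97M-V/def2-TZVP//B3LYP-D3(BJ)/def2-SVP in the gas phase goes down by 7.0 kcal/mol, from 20.0 kcal/mol to 13.0 kcal/mol. The verdict on the fork: the dione-type ketene dimer path is favoured over the lactone-type ketene dimer path, of the paths computed.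

The ends of the two paths come next. The reaction energy in electronic energy between the separate, relaxed molecules of the two sides at ωB97M-V/def2-TZVP//B3LYP-D3(BJ)/def2-SVP in the gas phase on the lactone-type ketene dimer path, -44.2 kcal/mol, is lower than that on the dione-type ketene dimer path, -39.6 kcal/mol.

What sets the two transition states apart? To judge progress I use bond orders, and the bond orders are of Wiberg's kind, in the IAO basis, at B3LYP-D3(BJ)/def2-SVP. Where do the two transition states stand on the way from ketene to ring? The transition state is early in both paths. Next the bond both paths share, and the progress of the forming bonds as a pair: the two paths are about the same in the C1-C2 distance and the mean share of their change in bond order that the two forming bonds have made, all at the transition state.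

That leaves the bond that differs between the routes. On the lactone-type ketene dimer path, which of the two forming bonds has come further? C1-C2 is further along than C5-O6 at the transition state of the lactone-type ketene dimer path. And on the other route? At the transition state of the dione-type ketene dimer path, C5-C3 is less advanced than C1-C2. How evenly do the two forming bonds grow on each path? The synchronicity at the transition state of the dione-type ketene dimer path, 0.15, is smaller than that at the transition state of the lactone-type ketene dimer path, 0.30.

How far does the gap in barriers hang on the method? The barrier in electronic energy above the separated molecules at B3LYP-D3(BJ)/def2-SVP in the gas phase on the lactone-type ketene dimer path, 16.8 kcal/mol, is higher than that on the dione-type ketene dimer path, 7.8 kcal/mol.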